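`C/[CH:8]=[CH:6]/[CH2:9][SiH2:4]c1ccccc1Cl`

Si4-C8 has to form and Si4-C9 has to break in `C/[CH:8]=[CH:6]/[CH2:9][SiH2:4]c1ccccc1Cl>>C[C@H:8]([CH:6]=[CH2:9])[SiH2:4]c1ccccc1Cl`. As drawn, from left to right, this step is a 1,3-silyl shift of an allylsilane.

What else changes in the drawing? C6-C8 drops to a single bond, and C9-C6 rises to a double bond. What sits on the reacting atoms? In the reactant, C9 is a methylene end with two hydrogens, and C8 carries a methyl group and one hydrogen. Si4 carries two hydrogens and a phenyl ring, with a chlorine on the ring carbon next to the one bound to Si4. Three questions are open: how the silicon atom is held at the transition state, how far each bond has come by then, and how high the climb is.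

How far from each carbon end is the silicon atom at the saddle point? The optimised structure has Si4-C8 at 2.30 Å and Si4-C9 at 2.33 Å at the transition state. The two drawn structures have Si4-C9 at 1.90 Å at the reactant end of the path and Si4-C8 at 1.91 Å at the product end of the path.

How far has each bond come in electronic terms? Here by bond order is meant the Wiberg bond order in the IAO basis, by charge the IAO charge, at B3LYP-D3(BJ)/def2-SVP. The saddle point has an Si4-C8 bond order of 0.28 at the transition state and an Si4-C9 bond order of 0.27. In terms of the whole journey, Si4-C8 has covered 30% of the way to its product bond order, and Si4-C9 has covered 72% of the way to its product bond order. Si4-C9 is further along than Si4-C8 at the transition state.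

And the carbon chain between the two ends? The same structure has a C9-C6 bond order of 1.28 at the transition state and a C6-C8 bond order of 1.29.

Where does this place the saddle point between reactant and product? The two forming and breaking bonds have made 51% of their change in bond order on average, and the transition state is central. The calculation assigns the step a synchronicity of 0.59 at the transition state. Does the path pass through one stage or several? Along the path the bonds change in one stage.

What happens to the charge on the migrating atom and on its new partner? Si4 has a charge of 0.78 e on Si4 at the reactant end of the path and a charge of 0.86 e on Si4 at the transition state. C8 has a charge of -0.13 e on C8 at the reactant end of the path and a charge of -0.26 e on C8 at the transition state.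

How high is the climb? Here energies are given in electronic energy at ωB97M-V/def2-TZVP//B3LYP-D3(BJ)/def2-SVP in the gas phase, unless something else is named, and a barrier is counted from the reactant at its lowest located minimum. The step has a barrier of 49.5 kcal/mol in electronic energy above the reactant at its lowest located minimum at ωB97M-V/def2-TZVP//B3LYP-D3(BJ)/def2-SVP in the gas phase.

Where does the step end? The computed balance between the two sides is a reaction energy of 3.2 kcal/mol in electronic energy between the separate, relaxed molecules of the two sides at ωB97M-V/def2-TZVP//B3LYP-D3(BJ)/def2-SVP in the gas phase.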